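At the reactant end of the path stand two separate molecules: the azide `[N-]=[N+]=Nc1ccc(C(F)(F)F)cc1` and the alkyne `C#Cc1ccncc1`. With labels on the reacting atoms, the step as drawn is `FC(F)(F)c1ccc([N:8]=[N+:5]=[N-:1])cc1.c1cc([C:3]#[CH:4])ccn1>>FC(F)(F)c1ccc(-[n:8]2[n:5][n:1][c:3](-c3ccncc3)[cH:4]2)cc1`. The step drawn here, read from left to right, is a 1,3-dipolar cycloaddition of an azide to an alkyne.

In the azide, a chain of three nitrogen atoms hangs from a benzene ring: N8 is the atom bonded to the ring, N5 is the central atom with a formal positive charge, and N1 is the terminal atom with a formal negative charge. The same benzene ring carries a trifluoromethyl group at the position opposite N8. In the alkyne, C3 and C4 are joined by a triple bond. C3 bears a pyridine ring through that ring's carbon opposite the ring nitrogen, and C4 bears a hydrogen atom. Two bonds must form: N8-C4 and N1-C3. N8 thus ends up on the hydrogen-bearing carbon, and N1 on the carbon that bears the pyridine ring. The drawn product is `FC(F)(F)c1ccc(-[n:8]2[cH:4][c:3](-c3ccncc3)[n:1][n:5]2)cc1`, whose new ring holds five atoms: N8, N5, N1, C3 and C4. Each of N8-N5, N5-N1 and C4-C3 stays as a link of that ring. The drawing leaves open how high the path climbs and where along it the transition state lies.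

Energies are given in electronic energy at B3LYP-D3(BJ)/def2-SVP in the gas phase, unless something else is named, and a barrier is counted from the complex of the two partners. The bond orders are of Wiberg's kind, in the IAO basis. The bonds to look at are N8-C4 and N1-C3. 26% into the stretch of the path in which the bonds change, the electronic energy at B3LYP-D3(BJ)/def2-SVP in the gas phase stands at 19.8 kcal/mol above the complex of the two partners; N8-C4 is 2.22 Å long (bond order 0.22), N1-C3 is 2.28 Å long (0.21).

Where does the transition state lie on the way to N8-C4 and N1-C3? The transition state lies at 32% of the stretch of the path in which the bonds change. How high is the saddle point through which N8 and N1 reach C4 and C3? In the calculation the climb to it comes to a barrier of 20.2 kcal/mol in electronic energy above the complex of the two partners at B3LYP-D3(BJ)/def2-SVP in the gas phase. Beside that figure stands a barrier of 24.0 kcal/mol in electronic energy above the complex of the two partners at ωB97M-V/def2-TZVP//B3LYP-D3(BJ)/def2-SVP in the gas phase. At the transition state the reacting atoms N8, N5, N1, C3 and C4 form a ring of five atoms. How far have the changes at these atoms come there? Judged by how far the bond changes have come at the transition state, 22% on average (under 40% early, over 60% late), the transition state is early; the per cent of the stretch says where it lies on the way, which is another measure. The path has a single stage.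

N8-C4 and N1-C3 are the bonds to read once more. 73% into the stretch of the path in which the bonds change, the electronic energy at B3LYP-D3(BJ)/def2-SVP in the gas phase stands at 9.5 kcal/mol below the complex of the two partners; N8-C4 is 1.74 Å long (bond order 0.87), N1-C3 is 1.69 Å long (0.90). The point at 73% of that stretch is not the path's end: its energy stands 57.1 kcal/mol above the minimum at the product end of the path. The calculation gives a -66.6 kcal/mol reaction energy in electronic energy between the minima at the two ends of the path at B3LYP-D3(BJ)/def2-SVP in the gas phase.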